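A: In `CCOc1nc2c[c:1]([Cl:7])c(OC)cc2n1CCCNC(C)=O.c1cc[n-:5]c1>>CCOc1nc2c[c:1](-[n:5]3cccc3)c(OC)cc2n1CCCNC(C)=O.[Cl-:7]`, C1-N5 forms and C1-Cl7 breaks. The drawing shows an attack by an anion on an aromatic carbon that bears a halogen.

B: Which atoms carry the change, and what sits around them?

A: The substrate carries Cl7 on C1, a ring carbon whose neighbour bears the methoxy group. The ethoxy group and the side chain with its amide hold no bond that changes. The pyrrolide is a five-membered ring with a formal negative charge on its nitrogen. That nitrogen, N5, is the atom that bonds to C1. In the product, the ring stands on C1 through N5, and Cl7 appears as the chloride anion.

B: How high is the saddle point between these two sides? And which number deserves the name barrier?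

A: To fix the terms: gas-phase electronic energy is meant, measured from the separate molecules, if nothing else is said. Behind both energies and geometries stands a neural network potential named OrbMol v2. The calculation places the saddle point at an 8.7 kcal/mol barrier above the isolated molecules, in electronic energy. The path was traced from one starting conformer.

B: That is the bare electronic energy. What happens when we turn to free energy?

A: On the scale of free energy (low modes treated after Grimme, 298 K, 1 atm), the barrier from the isolated molecules is 12.8 kcal/mol higher than in electronic energy. The saddle point then stands at a 21.5 kcal/mol barrier above the isolated molecules, in free energy.

B: What does the treatment of low modes after Grimme do?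

A: It places each vibration's entropy between that of a harmonic oscillator and that of a free rotor, the softer the vibration the closer to the rotor, and it keeps zero-point energy and enthalpy harmonic.

B: And the count itself: what if it begins with the two partners lying against each other, in place of lying apart?

A: That choice gives a 45.7 kcal/mol barrier above the complex of both partners, in electronic energy. From the partners' complex the electronic barrier is 37.0 kcal/mol higher than from the separated molecules. Beside it stands a 44.6 kcal/mol barrier above the two partners' complex, in free energy.

B: Where does the step lead?

A: This step has a reaction energy that comes to -28.3 kcal/mol from the first minimum to the last, the products staying together as one complex (a count from the complex of the reactants, not from the isolated molecules), in electronic energy. The potential stands in for ωB97M-V in def2-TZVPD. A fit to DFT on steps of this kind lowered the energy of the saddle point by three tenths of a kcal/mol. A hydrogen bond that is not drawn joins a hydrogen on nitrogen of the substrate to N5 at the start.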